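In `[CH2:1]=[CH:5]CN(c1c(Cl)nc(C(O)=O)c[c:7]1)C(CSc1c(cncn1)-c1cccc2ccccc21)=O>>c1(ncncc1-c1c2c(cccc2)ccc1)SCC(N1c2[c:7](cc(C(O)=O)nc2Cl)[C@@H:5]([CH2:1])C1)=O`, the bond to be made is C5-C7, and none is drawn as broken; C1-C5 becomes a single bond. The change drawn is a closure of a five-membered ring by an aryl radical at an allyl group.

In the reactant, C7 is a ring carbon that carries no hydrogen, and the unpaired electron is drawn there; in the product it is drawn on C1, the terminal methylene carbon. The ring around C7 is a pyridine. One neighbour of C7 carries the nitrogen that holds the allyl group through its methylene link, and the next ring carbon bears chlorine. A carboxylic acid group sits on the ring carbon on the other side of the ring nitrogen. The allyl-bearing nitrogen also holds an acyl chain that runs through sulfur to a pyrimidine ring with a naphthyl substituent.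

How far apart are C5 and C7 at the saddle point, and how long is C1-C5 there? The optimised saddle point has C5-C7 measuring 2.30 Å in the transition structure and a C1-C5 distance of 1.35 Å at the saddle. For the allyl bond, the calculation also has C1-C5 at 1.33 Å at the reactant end and a C1-C5 distance of 1.48 Å at the end of the path. The ring bond comes out with C5-C7 at 1.52 Å at the product end.

For the energies, barriers count from the path's first minimum, in gas-phase free energy (1 atm, 298 K, low modes treated after Grimme). Geometries and energies rest on OrbMol v2, which is a neural network potential. How high is the climb? The calculation shows a barrier that comes to 7.2 kcal/mol. And where does the step finish? For the step as a whole, the computed figure is a reaction energy of -29.0 kcal/mol between the minima at either end. A single starting conformer underlies the barrier. The potential aims to copy ωB97M-V with def2-TZVPD.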